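`c1n[c:3](C2CCC2)[n:8][n:1][cH:7]1.CCO[C:6]#[CH:2]`

Start with four bonds, C7-C6, C3-C2, C7-N1 and N8-C3: these are the ones to be made and broken in `c1n[c:3](C2CCC2)[n:8][n:1][cH:7]1.CCO[C:6]#[CH:2]>>CCO[c:6]1[cH:7]cn[c:3](C2CCC2)[cH:2]1.[N:8]#[N:1]`. The step drawn here, read from left to right, is a Diels-Alder reaction of a triazine or pyridazine with an alkyne in which dinitrogen leaves in the same kinetic step. From the saddle point the path followed at this level leads down to the aromatic ring and dinitrogen and passes the bicyclic adduct's geometry without stopping at a minimum.

What do you have on the left? You have a triazine ring and ethoxyacetylene, an alkyne with an ethoxy group at one end and a hydrogen at the other. The triazine ring has six atoms, three of them nitrogen and three carbon. Where do the reacting atoms sit? N1 and N8 are neighbours in the ring; N8 is bonded to C3, which carries a cyclobutyl group, and N1 is bonded to C7, which carries a hydrogen. In the alkyne, C6 carries the ethoxy oxygen and C2 carries the hydrogen, with a triple bond between them.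

And on the right? There are two molecules, a pyridine and dinitrogen. Which bonds are new? C7-C6 forms, joining the ring carbon with the hydrogen to the alkyne carbon with the ethoxy group. C3-C2 forms, joining the ring carbon with the cyclobutyl group to the alkyne carbon with the hydrogen. Which bonds are gone? C7-N1 breaks and N8-C3 breaks, and N8 and N1 are the two atoms of dinitrogen, joined by a triple bond. The pyridine ring has six atoms, one of them nitrogen. In that ring, C2 stands between C3 and C6, and C6 is bonded to C7.

Both levels are run on one set of geometries, from B3LYP-D3(BJ)/def2-SVP; electronic energies in the gas phase are used throughout; by reaction energy is meant the difference between the separate, relaxed molecules of the two sides. From M06-2X/def2-TZVP to ωB97M-V/def2-TZVP this step's reaction energy goes from -108.2 kcal/mol to -110.0 kcal/mol: a shift of -1.8 kcal/mol. Among the 156 steps counted for this class, shifts run from -2.0 kcal/mol to -0.8 kcal/mol in eight cases of ten, with a median of -1.3 kcal/mol; among those counted, this step lies inside that span. With a further step of this class in hand, the reaction energy at ωB97M-V/def2-TZVP is estimated as the one at M06-2X/def2-TZVP less 1.3 kcal/mol, usually to within 0.7 kcal/mol (how far the span above reaches from its median); the margin is on the shift between the two levels alone, not on how accurate either level is. Applied to this step, the rule turns -108.2 kcal/mol into -109.5 kcal/mol (less 1.3 kcal/mol); the value computed at ωB97M-V/def2-TZVP is -110.0 kcal/mol, 0.5 kcal/mol away, inside the margin.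

How often such an estimate holds was counted on some computed cases of the class; for further cases it may hold less often.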